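The bonds that have to be made and broken are named by the atom labels of the reaction as drawn, `c1coc([Se:4]c2ncco2)n1.CC(C)[C:5](=[O:1])[O:3][OH:9]>>c1coc([Se:4](c2ncco2)=[O:9])n1.CC(C)[C:5]([OH:1])=[O:3]`. As drawn, from left to right, this step is an oxidation of a selenide to the selenoxide by a peracid. Se4-O9 and H9-O1 are new on the product side, and O9-H9 and O9-O3 are gone. Two molecules stand on the left. The selenide `c1coc([Se:4]c2ncco2)n1` has one selenium atom, Se4, bonded to two carbons, one in each of two oxazole rings. Each ring has five atoms: one oxygen, one nitrogen and three carbons. The carbon bonded to Se4 lies between the ring oxygen and the ring nitrogen, and the two rings are alike as drawn. Se4 has these two carbons as its neighbours and carries no oxygen on this side. The peracid `CC(C)[C:5](=[O:1])[O:3][OH:9]` has an isopropyl group on C5. C5 carries a double bond to O1 and a single bond to O3, and the chain runs on from O3 through O9 to H9. Two molecules stand on the right as well. In the selenoxide `[O:9]=[Se:4](c1ncco1)c1ncco1`, O9 has passed from O3 to Se4 and is drawn with a double bond to it, giving Se4 three neighbours. The carboxylic acid `CC(C)[C:5](=[O:3])[OH:1]` keeps C5, O1 and O3, and H9 has passed from O9 to O1. C5-O1 drops to a single bond, and O1 is now the hydroxyl oxygen. O3-C5 rises to a double bond, and O3 is now the carbonyl oxygen. Electronic energies in the gas phase are used throughout; each reaction energy is taken between the separate, relaxed molecules of the two sides; one set of geometries, optimised at B3LYP-D3(BJ)/def2-SVP, serves both levels. This step's reaction energy reads -12.7 kcal/mol at B3LYP/def2-SVP and -13.4 kcal/mol at B3LYP-D3(BJ)/def2-SVP: the reaction energy shifts by -0.7 kcal/mol. In this class, with 47 steps counted, the shift has its median at -1.1 kcal/mol; -1.8 kcal/mol to -0.9 kcal/mol holds eight of ten; not among those counted, this step lies over that span. For a further step of this class, the reaction energy at B3LYP-D3(BJ)/def2-SVP is estimated as the one at B3LYP/def2-SVP less 1.1 kcal/mol, with a margin of 0.7 kcal/mol (how far that span reaches from its median); the margin tells how well the one level can stand in for the other in this class, not how accurate either is; a margin of more than half the median (0.7 kcal/mol on 1.1 kcal/mol) leaves the sign of the shift settled in eight cases of ten and its size open between -1.8 kcal/mol and -0.9 kcal/mol: what carries over is which way, not how far. On this step: -12.7 kcal/mol less 1.1 kcal/mol gives -13.8 kcal/mol, against -13.4 kcal/mol at B3LYP-D3(BJ)/def2-SVP; the two values lie 0.4 kcal/mol apart, inside the margin; if the 1.1 kcal/mol is left out, the gap comes to 0.7 kcal/mol; since the margin is the span's longer side, a step beyond the end nearer the median can still lie inside it.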